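Start with what the drawing can vouch for. In `C[C:1]1=[C:5](C(C)C)[C@H:7]2CC[C@@H:4]1[C:8]2=[O:2]` and in `C[C:1]1=[C:5](c2cccc(F)c2)[C@@H:7]2CC[C@H:4]1[C:8]2=[O:2]` a carbonyl carbon, C8, bridges the two ring carbons C4 and C7, and the double bond C1-C5 spans the other side of the cage. C1 carries a methyl group in both molecules. C5 carries the group that varies: isopropyl in one member, 3-fluorophenyl in the other. That group therefore sits on a reacting atom, and C5 is bonded to C7. Two bonds break, C7-C8 and C4-C8, and carbon monoxide leaves. In the ring that remains, C7-C5 rises to a double bond, C1-C4 rises to a double bond, and C5-C1 drops to a single bond; in the carbon monoxide, C8-O2 rises to a triple bond. What can a group on C5 do to such a step?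

The forecaster reasoned that the ring would flatten toward a diene as the two bonds lengthened. It reasoned that an aryl group on C5 should turn nearer to coplanar and share in the growing pi system. The forecaster argued that an isopropyl group would offer no such delocalization. The forecaster reasoned that the aryl group would already conjugate with the alkene in the reactant, so the gain should be incremental. The forecaster expected the 3-fluorophenyl member to have the lower barrier, and it guessed a figure for the gap between the two members.

First the convention: barriers are counted from the reactant at its lowest located minimum; unless something else is named they are given in electronic energy, in the gas phase, at ωB97M-V/def2-TZVP//B3LYP-D3(BJ)/def2-SVP. On the order of the two barriers, the blind forecast that the 3-fluorophenyl member would have the lower barrier holds: the barrier in electronic energy above the reactant at its lowest located minimum at ωB97M-V/def2-TZVP//B3LYP-D3(BJ)/def2-SVP in the gas phase for the isopropyl member, 40.5 kcal/mol, is higher than that for the 3-fluorophenyl member, 39.3 kcal/mol. The blind forecast of 1.5 kcal/mol for the gap by which the 3-fluorophenyl member would lie below the other, both barriers taken in electronic energy above the reactant at its lowest located minimum at ωB97M-V/def2-TZVP//B3LYP-D3(BJ)/def2-SVP in the gas phase, came out 0.3 kcal/mol too large, which counts as a hit. Read from one member to the other, the barrier in electronic energy above the reactant at its lowest located minimum at ωB97M-V/def2-TZVP//B3LYP-D3(BJ)/def2-SVP in the gas phase of the isopropyl member lies 1.2 kcal/mol above that of the 3-fluorophenyl member.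

What, then, happens at each transition state? The bonds come one at a time. C7 is the neighbour of C5. The breaking bond to ask about now is C7-C8. In the optimised structures, C7-C8 at the transition state of the 3-fluorophenyl member, 2.04 Å, is shorter than that bond at the transition state of the isopropyl member, 2.09 Å. And the other breaking bond, on C4, the atom joined to the methyl-bearing C1? Here C4-C8 at the transition state of the isopropyl member, 2.10 Å, is shorter than that bond at the transition state of the 3-fluorophenyl member, 2.16 Å. Each member's two bonds can also be held against each other. C7-C8 at the transition state of the 3-fluorophenyl member, 2.04 Å, is shorter than C4-C8, 2.16 Å. C7-C8 at the transition state of the isopropyl member, 2.09 Å, and C4-C8, 2.10 Å, are about the same.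

A distance is one measure, and a sceptic wants a second beside it. By bond order is meant the Wiberg bond order in the IAO basis, at B3LYP-D3(BJ)/def2-SVP. The mean share of their change in bond order that the two breaking bonds have made at the transition state of the 3-fluorophenyl member, 57%, and that at the transition state of the isopropyl member, 57%, are about the same. At the transition state of the isopropyl member, C4-C8 and C7-C8 are about equally far along. How evenly do the two bonds part? The calculation has a synchronicity of 0.99 at the transition state of the isopropyl member, beside a synchronicity of 0.94 at the transition state of the 3-fluorophenyl member. And where on the path does the saddle point stand? The transition state is central in both members.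

Where does the step end? The reaction energy in electronic energy between the separate, relaxed molecules of the two sides at ωB97M-V/def2-TZVP//B3LYP-D3(BJ)/def2-SVP in the gas phase for the 3-fluorophenyl member, 10.1 kcal/mol, and that for the isopropyl member, 10.4 kcal/mol, are about the same. One further question concerns the barriers themselves, taken at the method that supplied the geometries. There the barrier in electronic energy above the reactant at its lowest located minimum at B3LYP-D3(BJ)/def2-SVP in the gas phase for the 3-fluorophenyl member, 36.5 kcal/mol, and that for the isopropyl member, 36.8 kcal/mol, are about the same.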